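`CO[B:8](OC)[CH2:1][C:5]#[C:7]CC#N.C[CH:4]=[O:9]`

Today you hunt for three bonds by their labels, C7-C4, B8-O9 and C1-B8, and here is the reaction that holds them: `CO[B:8](OC)[CH2:1][C:5]#[C:7]CC#N.C[CH:4]=[O:9]>>CO[B:8](OC)[O:9][C@@H:4](C)[C:7](CC#N)=[C:5]=[CH2:1]`. The step drawn here, read from left to right, is a propargylboration of an aldehyde, in which the far end of the triple bond takes the carbonyl carbon over a ring of six. What are the two molecules on the left? One has a boron atom, B8, carrying two methoxy groups and bonded to the methylene carbon C1. C1 is bonded to C5, C5 is joined by a triple bond to C7, and C7 carries a cyanomethyl group. The other is acetaldehyde: C4 bears a methyl group and a hydrogen, and is double-bonded to O9. And on the right? You find one molecule, with both partners in it. Which bonds are new? C7-C4 forms and B8-O9 forms. Which one is gone? C1-B8 breaks. C5-C1 rises to a double bond, C7-C5, triple on the left, is a double bond on the right, and O9-C4 drops to a single bond. C1, C5 and C7 are now an allene, with C1 as its methylene end. What sits at C4? A methyl group, a hydrogen, C7 and O9, drawn with one configuration. And at B8? Three oxygens: the two methoxy groups and O9. The geometries come from B3LYP-D3(BJ)/def2-SVP and stay the same at both levels; the comparison is of electronic energies in the gas phase; reaction energies are differences between the separate, relaxed molecules of the two sides. At M06-2X/def2-TZVP this step's reaction energy is -46.0 kcal/mol; at ωB97M-V/def2-TZVP it is -44.4 kcal/mol: a shift of +1.6 kcal/mol. In this class, with 34 steps counted, the median shift is +1.7 kcal/mol and eight of ten fall between +1.4 kcal/mol and +2.3 kcal/mol; among those counted, this step lies inside that span. Given a further step of the class, the reaction energy at ωB97M-V/def2-TZVP is estimated as the one at M06-2X/def2-TZVP plus 1.7 kcal/mol, with a margin of 0.6 kcal/mol, as far as that span reaches from the median; what the margin covers is the shift's spread among the counted steps, not the error of either level. On this step: -46.0 kcal/mol plus 1.7 kcal/mol gives -44.3 kcal/mol; at ωB97M-V/def2-TZVP the calculation gives -44.4 kcal/mol, a gap of 0.1 kcal/mol, inside the margin.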